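`C[c:11]1[n:7][n:3][cH:1][n:10][n:5]1.c1csc([C:8]#[CH:9])c1`

A methyl group sits on C11 of the six-membered ring, and C1, across that ring, carries a hydrogen. The other four ring positions are nitrogens: N5 and N7 flank C11, and N3 and N10 flank C1. In the alkyne, C8 bears the thiophene ring and C9 is the terminal carbon with its hydrogen. Drawn from left to right, the step is `C[c:11]1[n:7][n:3][cH:1][n:10][n:5]1.c1csc([C:8]#[CH:9])c1>>C[C@:11]12[N:7]=[N:3][C@H:1]([N:10]=[N:5]1)[C:8](c1cccs1)=[CH:9]2`.

As drawn, from left to right, this step is a Diels-Alder reaction of an azine with an alkyne.

What changes in the drawing? Two bonds form, C11-C9 and C1-C8, and the two alkyne carbons then bridge C11 and C1. N5-N10 and N7-N3 rise to double bonds. C11-N5, C11-N7, N10-C1 and N3-C1 each drop to a single bond. C9-C8 is drawn as a double bond in the product.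

How high is the climb to the saddle point, what happens to that figure when the kind of energy is exchanged, and what happens when the level is exchanged? The first question comes first. Here the level is ωB97M-V/def2-TZVP//B3LYP-D3(BJ)/def2-SVP in the gas phase, energies are told in electronic energy and a barrier is measured from the separated molecules, save where something else is named. On that footing the calculation finds an 18.9 kcal/mol barrier above the separated molecules, in electronic energy at ωB97M-V/def2-TZVP//B3LYP-D3(BJ)/def2-SVP in the gas phase.

What does zero-point energy do? The step then has a 19.8 kcal/mol barrier above the separated molecules, in electronic energy with zero-point energy at ωB97M-V/def2-TZVP//B3LYP-D3(BJ)/def2-SVP in the gas phase. On the geometry's own footing, going from electronic energy to electronic energy with zero-point energy at B3LYP-D3(BJ)/def2-SVP in the gas phase moves the barrier, counted from the separated molecules, by 0.9 kcal/mol: the two values count as about the same.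

And enthalpy? The enthalpy of activation is the difference in enthalpy between the saddle point and the starting molecules. Here the step has a 19.1 kcal/mol barrier above the separated molecules, in enthalpy at ωB97M-V/def2-TZVP//B3LYP-D3(BJ)/def2-SVP in the gas phase. The companion comparison runs like this: going from electronic energy to enthalpy at B3LYP-D3(BJ)/def2-SVP in the gas phase moves the barrier, counted from the separated molecules, by 0.2 kcal/mol: the two values count as about the same.

What happens in free energy? The same saddle point now stands at a 33.2 kcal/mol barrier above the separated molecules, in free energy (harmonic, 1 atm) at ωB97M-V/def2-TZVP//B3LYP-D3(BJ)/def2-SVP in the gas phase. The comparison on the geometry's footing is plain: going from electronic energy to free energy (harmonic, 1 atm) at B3LYP-D3(BJ)/def2-SVP in the gas phase raises the barrier, counted from the separated molecules, by 14.3 kcal/mol.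

Does the treatment of the low modes matter? Their treatment after Grimme brings a 33.8 kcal/mol barrier above the separated molecules, in free energy (low modes after Grimme, 1 atm) at ωB97M-V/def2-TZVP//B3LYP-D3(BJ)/def2-SVP in the gas phase. Alongside it, going from electronic energy to free energy (low modes after Grimme, 1 atm) at B3LYP-D3(BJ)/def2-SVP in the gas phase raises the barrier, counted from the separated molecules, by 14.9 kcal/mol.

What does the standard state do? The harmonic treatment at the other standard state gives a 31.3 kcal/mol barrier above the separated molecules, in free energy (harmonic, 1 M) at ωB97M-V/def2-TZVP//B3LYP-D3(BJ)/def2-SVP in the gas phase. The Grimme treatment there comes to a 31.9 kcal/mol barrier above the separated molecules, in free energy (low modes after Grimme, 1 M) at ωB97M-V/def2-TZVP//B3LYP-D3(BJ)/def2-SVP in the gas phase.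

Now the second variable: what do other levels say about the unchanged geometries? Level after level on the same structures (the saddle point and the minima on both sides, from B3LYP-D3(BJ)/def2-SVP), the barrier in electronic energy above the separated molecules in the gas phase reads 14.0 kcal/mol at B3LYP-D3(BJ)/def2-SVP, 16.5 kcal/mol at B3LYP-D3(BJ)/def2-TZVP, 11.1 kcal/mol at PBE0-D3(BJ)/def2-SVP and 18.9 kcal/mol at ωB97M-V/def2-TZVP. Exchange the basis set alone, and the comparison is this: with B3LYP-D3(BJ)/def2-SVP as the reference, B3LYP-D3(BJ)/def2-TZVP//B3LYP-D3(BJ)/def2-SVP gives a barrier, counted from the separated molecules, that is 2.5 kcal/mol higher, in electronic energy in the gas phase. Exchange the functional alone, and the comparison is this: with B3LYP-D3(BJ)/def2-SVP as the reference, PBE0-D3(BJ)/def2-SVP//B3LYP-D3(BJ)/def2-SVP gives a barrier, counted from the separated molecules, that is 2.9 kcal/mol lower, in electronic energy in the gas phase.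

Where does the step lead? The step has a -33.6 kcal/mol reaction energy between the minima at the two ends of the path, in electronic energy at ωB97M-V/def2-TZVP//B3LYP-D3(BJ)/def2-SVP in the gas phase. The calculation also shows a -31.9 kcal/mol reaction energy between the minima at the two ends of the path, in electronic energy at B3LYP-D3(BJ)/def2-SVP in the gas phase.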